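The forecaster could see the structures and was told which bonds change, the level and the medium; what it could not see was any number from the calculation. The step as drawn: `Fc1ccc([N:8]=[N+:9]=[N-:4])cc1.C[C:6](C)=[CH:7][N+](=O)[O-]>>C[C:6]1(C)[N:8](c2ccc(F)cc2)[N:9]=[N:4][C@H:7]1[N+](=O)[O-]`. As drawn, from left to right, this step is a 1,3-dipolar cycloaddition of an azide to an alkene. Partner A is `[N-:4]=[N+:9]=[N:8]c1ccc(F)cc1`, which bears N4, N8 and N9, and partner B is `C[C:6](C)=[CH:7][N+](=O)[O-]`, which bears C6 and C7.

What can be read off the drawing? In partner A a chain of three nitrogens hangs on the fluorophenyl ring: N8 is bonded to the ring, N9 stands in the middle and N4 is the open end. In partner B a double bond joins C6 and C7, C6 bears two methyl groups, and C7 bears the nitro group and one hydrogen. Two bonds form, N8-C6 and N4-C7. C6-C7 drops to a single bond, and so does N8-N9. The product holds a ring of five atoms.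

What has to be known beyond that drawing? Three things: how long the new bonds are at the saddle point, how far they have come by then, and how high the climb is. The forecaster had to reach all three from the structures alone.

The forecaster reasoned that the nitro group would make C7 the electron-poor end of the double bond, and that N4 would be the most nucleophilic site of the azide, but was mistaken on both counts: the electron-poor end is the far carbon, C6, and the azide's nucleophilic end is the substituted nitrogen, N8. It expected N4-C7 to be the shorter of the two forming bonds on those mistaken grounds. The two methyl groups on C6 were expected to leave N8-C6 the longer and less developed bond, and markedly so. The forecaster judged that the nitro group would help the barrier, that the fluorophenyl ring would be nearly neutral, and that the two methyl groups would hurt. The forecaster concluded that the transition state would be central, with the new bonds still long at that point.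

Now each of these can be tested, beginning with the bond on the carbon that bears the methyl groups. How long is N8-C6 at the saddle point? The optimised structure has an N8-C6 distance of 2.11 Å at the transition state. The forecast of 2.50 Å for N8-C6 came out 0.39 Å too long. And the bond to the carbon that bears the nitro group? In the same structure the calculation has an N4-C7 distance of 2.12 Å. The forecast of 2.10 Å for N4-C7 came out 0.02 Å too short, which counts as a hit. For scale, the finished ring has an N8-C6 distance of 1.49 Å at the product end of the path and an N4-C7 distance of 1.46 Å.

A length alone leaves open how much bond is already there. The next thing to know is how far each bond has come, and here by bond order is meant the Wiberg bond order in the IAO basis, by charge the IAO charge, at B3LYP-D3(BJ)/def2-SVP. The saddle point has a bond order of 0.35 for N8-C6 at the transition state and a bond order of 0.36 for N4-C7. Inside the partners the same structure has a bond order of 1.40 for C6-C7 and a bond order of 2.12 for N4-N9. N8-C6 has covered 38% of the way to its product bond order, and N4-C7 has covered 36% of the way to its product bond order. On average the two forming bonds stand at 37% of their change in bond order. The blind forecast that the transition state would be central does not hold: this is an early transition state.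

How many stages does the path have, and how do the two new bonds stand to each other? The path has a single stage. N8-C6 and N4-C7 are about equally far along at the transition state, with a synchronicity of 0.98 at the transition state.

Which pairing of occupied and empty orbitals has the narrower spacing? The gap from the HOMO of partner B to the LUMO of partner A at B3LYP-D3(BJ)/def2-SVP, 6.6 eV, is larger than the gap from the HOMO of partner A to the LUMO of partner B at B3LYP-D3(BJ)/def2-SVP, 4.1 eV.

The energies remain, and they need a stated setting. The setting, unless another is named: electronic energy, ωB97M-V/def2-TZVP//B3LYP-D3(BJ)/def2-SVP, the gas phase, with a barrier measured from the separated molecules.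

What does it cost to pull the two partners into their saddle-point shapes, and what comes back from their contact? The electronic distortion energy of partner B at B3LYP-D3(BJ)/def2-SVP in the gas phase, 12.2 kcal/mol, is smaller than that of partner A, 23.2 kcal/mol. The 23.2 kcal/mol of electronic energy to distort partner A, the 12.2 kcal/mol of electronic energy to distort partner B and the electronic interaction energy of -22.4 kcal/mol between them add up to the barrier of 13.0 kcal/mol in electronic energy above the separated molecules at B3LYP-D3(BJ)/def2-SVP in the gas phase.

What separates the two ends of the step? Between them the calculation has a reaction energy that comes to -26.6 kcal/mol between the separate, relaxed molecules of the two sides, in electronic energy at ωB97M-V/def2-TZVP//B3LYP-D3(BJ)/def2-SVP in the gas phase.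

A sceptic still has to ask how much the height of the climb depends on the method chosen, so the same structures go through several methods. Keeping the structures of the saddle point and of the minima on both sides as B3LYP-D3(BJ)/def2-SVP gave them, the barrier in electronic energy above the separated molecules in the gas phase is 13.0 kcal/mol at B3LYP-D3(BJ)/def2-SVP, 11.5 kcal/mol at B3LYP-D3(BJ)/6-31G(d), 21.1 kcal/mol at M06-2X/def2-TZVP, 12.9 kcal/mol at PBE0-D3(BJ)/def2-SVP and 18.0 kcal/mol at ωB97M-V/def2-TZVP. The blind forecast of 19.0 kcal/mol for the barrier in electronic energy above the separated molecules at ωB97M-V/def2-TZVP//B3LYP-D3(BJ)/def2-SVP in the gas phase came out 1.0 kcal/mol too high, which counts as a hit.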